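How far along its path does the saddle point of this step lie, and does the step go with the others of its class?

Start with the drawing and with what sits on the reacting atoms: `COC(=O)[C:4]1=[CH:9][C@H:5]2C[C@@H](OC(C)=O)[C@@H:2]1[O:7][C:3]2=O>>COC(=O)[C:4]1=[CH:2][C@H](OC(C)=O)C[CH:5]=[CH:9]1.O=[C:3]=[O:7]`. C4 carries the methyl ester group and is doubly bonded to C9, which carries one hydrogen. C2 carries one hydrogen and O7; one of its ring neighbours is C4, and the other is the ring carbon with the acetoxy group. C5 carries one hydrogen and is bonded to C9, to C3 and to a methylene carbon, and that methylene carbon links C5 to the acetoxy-bearing carbon. C3 is a carbonyl carbon: besides its doubly bonded oxygen, it has single bonds to O7 and to C5.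

As drawn, from left to right, this step is a retro-Diels-Alder loss of carbon dioxide from the bicyclic adduct of a 2-pyrone and an alkene.

Now trace the skeleton of the reactant. Six carbons make up its carbocycle: C2, C4, C9, C5, the methylene carbon and the acetoxy-bearing carbon. C2 and C5 are the bridgeheads, and three bridges of two atoms each join them. One bridge is C4 and C9, with their double bond; one is the acetoxy-bearing carbon and the methylene carbon; one is O7 and C3, an ester link.

Two bonds break in this step, C5-C3 and C2-O7, and each runs from a bridgehead into the O7 and C3 bridge. The drawing shows no bond forming between atoms that were apart. The O7 and C3 pair leaves as carbon dioxide: O7-C3 rises to a double bond, and C3 keeps its carbonyl oxygen. The carbocycle stays and becomes a cyclohexadiene, with the methyl ester group still on C4. In that ring C4-C2 rises to a double bond, C5-C9 rises to a double bond, and C9-C4 drops to a single bond. C2 and C5 each keep their one hydrogen and end as alkene carbons. The acetoxy-bearing carbon and the methylene carbon keep their groups and stay saturated ring members. The two bonds to watch along the path are C5-C3 and C2-O7.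

Energies are electronic, at B3LYP-D3(BJ)/def2-SVP in the gas phase, counted from the minimum at the reactant end of the path; how far a bond has come means the share made of its change in Wiberg bond order between the path's two ends. This step's barrier is 33.6 kcal/mol and its reaction energy -7.3 kcal/mol. At the saddle point C5-C3 measures 1.83 Å (bond order 0.54) and C2-O7 measures 2.13 Å (bond order 0.29). At the saddle point the two breaking bonds have come 55% of their way on the mean; its class, 246 steps computed alike, has a median of 54%, with eight of ten from 53% to 55%: this step lies at the upper edge of that span, within a point of its end. Up to a reaction energy of -9.5 kcal/mol, their median, these steps make up the more downhill half, with saddle points at a median of 54%; the other half at 54%: within a point of each other: in this class the two halves do not part; this step is of the less downhill half. From class to class: of the 167 classes computed alike, the third whose median reaction energies are the most downhill (-107.9 kcal/mol to -35.0 kcal/mol) has its classes' saddle points at a median of 26%, the middle third 39%, the third at the uphill end (-7.8 kcal/mol to +38.4 kcal/mol) 51%; this step's class, at -9.5 kcal/mol, is of the middle third; for related steps textbooks know this direction, the more downhill the earlier the saddle point, as the Hammond postulate. In 0 of every 100 steps of this step's class the bond that stands in C5-C3's place is further along at the saddle point than the one in C2-O7's, in 100 the other way round; in 0 the two are level or no call can be made; in this step C2-O7 is the further along. Within one point of the median of this step's class: there lie eight of ten or more of its steps, and so much a next step of the class has to allow for.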